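In `C/[N+:1]([O-:5])=[CH:9]/c1ccccc1F` the atom C9 bears one hydrogen and a phenyl ring with a fluorine on the ring carbon beside the point of attachment. C9 is doubly bonded to N1, which carries a methyl group and O5, with a positive formal charge on N1 and a negative one on O5. In `FC(F)(F)OC[C:6]#[CH:3]` the triple bond C6-C3 ends in C3, which bears a hydrogen, while C6 carries a methylene group linked through oxygen to a trifluoromethyl group.

The step as drawn is `C/[N+:1]([O-:5])=[CH:9]/c1ccccc1F.FC(F)(F)OC[C:6]#[CH:3]>>C[N:1]1[O:5][CH:3]=[C:6](COC(F)(F)F)[C@H:9]1c1ccccc1F`. As drawn, from left to right, this step is a 1,3-dipolar cycloaddition of a nitrone to an alkyne. C9-C6 and O5-C3 are the two new bonds, C9-N1 drops to a single bond, and C6-C3 drops to a double bond. The ring of the product has five atoms.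

How high is the saddle point between these two ends? The level is ωB97M-V/def2-TZVP//B3LYP-D3(BJ)/def2-SVP in the gas phase, the energies are given in electronic energy and a barrier is counted from the separated molecules, unless something else is named. The step has a 12.5 kcal/mol barrier at ωB97M-V/def2-TZVP//B3LYP-D3(BJ)/def2-SVP in the gas phase, in electronic energy, above the separated molecules.

From where else can the climb be counted? The two partners also form a complex, and a count can begin there. Counted from there, the step has a 19.4 kcal/mol barrier at ωB97M-V/def2-TZVP//B3LYP-D3(BJ)/def2-SVP in the gas phase, in electronic energy, above the complex of the two partners. How far apart do the two starting points lie at the level that produced the geometries? Counted from the complex of the two partners the barrier in electronic energy at B3LYP-D3(BJ)/def2-SVP in the gas phase is 9.6 kcal/mol higher than counted from the separated molecules. The depth of the complex is no sharp number here: in a double-zeta basis close partners borrow each other's basis functions, and that lowers both the complex and the transition state by a few kcal/mol against the separated molecules.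

The structures can stay while the level changes. What does each level give for the climb? Keeping the structures of the saddle point and of the minima on both sides as B3LYP-D3(BJ)/def2-SVP gave them, the barrier in electronic energy above the separated molecules in the gas phase is 7.4 kcal/mol at B3LYP-D3(BJ)/def2-SVP, 9.3 kcal/mol at M06-2X/6-31G(d), 14.9 kcal/mol at M06-2X/def2-TZVP, 6.6 kcal/mol at PBE0-D3(BJ)/def2-SVP and 12.5 kcal/mol at ωB97M-V/def2-TZVP.

Each level can also be set beside the one that produced the geometries. Set against B3LYP-D3(BJ)/def2-SVP, M06-2X/6-31G(d)//B3LYP-D3(BJ)/def2-SVP raises the barrier, counted from the separated molecules, by 1.9 kcal/mol; both barriers are in electronic energy in the gas phase. With the second basis set for the same functional, set against B3LYP-D3(BJ)/def2-SVP, M06-2X/def2-TZVP//B3LYP-D3(BJ)/def2-SVP raises the barrier, counted from the separated molecules, by 7.5 kcal/mol; both barriers are in electronic energy in the gas phase. For the remaining comparison, set against B3LYP-D3(BJ)/def2-SVP, PBE0-D3(BJ)/def2-SVP//B3LYP-D3(BJ)/def2-SVP moves the barrier, counted from the separated molecules, by 0.8 kcal/mol: the two values count as about the same; both barriers are in electronic energy in the gas phase.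

What does a continuum medium do to the climb? Going from the gas phase to a conductor-like polarizable continuum model of toluene at B3LYP-D3(BJ)/def2-SVP, in electronic energy, raises the barrier, counted from the separated molecules, by 1.9 kcal/mol, and going from the gas phase to the SMD (solvation model based on density) continuum model of toluene at B3LYP-D3(BJ)/def2-SVP, in electronic energy, raises the barrier, counted from the separated molecules, by 2.3 kcal/mol. The second solvent comes next: going from the gas phase to a conductor-like polarizable continuum model of acetonitrile at B3LYP-D3(BJ)/def2-SVP, in electronic energy, raises the barrier, counted from the separated molecules, by 3.5 kcal/mol, and going from the gas phase to the SMD (solvation model based on density) continuum model of acetonitrile at B3LYP-D3(BJ)/def2-SVP, in electronic energy, raises the barrier, counted from the separated molecules, by 2.9 kcal/mol.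

Where does the step lead? The path shows a -37.5 kcal/mol reaction energy at B3LYP-D3(BJ)/def2-SVP in the gas phase, in electronic energy, between the minima at the two ends of the path. The step has a -41.5 kcal/mol reaction energy at ωB97M-V/def2-TZVP//B3LYP-D3(BJ)/def2-SVP in the gas phase, in electronic energy, between the minima at the two ends of the path.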